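`COC(=O)O[C:7]1=[CH:4][C@H:9](c2ccccc2)[N:1]=[N:5][CH2:8]1>>COC(=O)O[C:7](/[CH:4]=[CH:9]\c1ccccc1)=[CH2:8].[N:1]#[N:5]`

`F[C:7]1=[CH:4][C@@H:9](c2ccccc2)[N:1]=[N:5][CH2:8]1>>F[C:7](/[CH:4]=[CH:9]\c1ccccc1)=[CH2:8].[N:1]#[N:5]`

The two reactions drawn here belong to one class: read from left to right, each is a retro-Diels-Alder loss of dinitrogen from a 3,6-dihydropyridazine to a diene.

Same in both the methoxycarbonyloxy member and the fluoro member: a six-membered ring of four carbons and two adjacent nitrogens. Going round it: N1, N5, C8, C7, C4, C9, and back to N1. N5-N1 and C4-C7 are drawn double, C8 is a methylene carbon, C4 carries one hydrogen, and C9 carries one hydrogen and a phenyl ring. Two bonds break, the same two in both members: C9-N1 and C8-N5. No bond forms between atoms that were unconnected. The rest is a reshuffle of the bonds already there: C4-C7 drops to a single bond, C9-C4 rises to a double bond, C7-C8 rises to a double bond, and N5-N1 ends up as the triple bond of dinitrogen.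

The one change is the group on C7. In the methoxycarbonyloxy member, C7 carries an oxygen that leads on to a carbonyl carbon bearing a methoxy group; in the fluoro member, C7 carries a fluorine. C7 keeps its three neighbours, and neither breaking bond touches it. It stands next to C8, which loses its bond to N5, and C4 stands between it and C9, which loses its bond to N1.

Each member gives dinitrogen and an open-chain diene, with a methylene end at C8, the varied group on C7 and the phenyl ring on C9.

Both members' barriers are counted from the reactant at its lowest located minimum; every barrier below is an electronic energy in the gas phase; both levels are asked on one set of geometries, optimised at B3LYP-D3(BJ)/def2-SVP; two barriers that lie 1.0 kcal/mol or less apart count as too close to call.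

At M06-2X/def2-TZVP the barrier is 12.6 kcal/mol for the methoxycarbonyloxy member and 11.7 kcal/mol for the fluoro member; at 0.9 kcal/mol apart the two are too close to call.

At ωB97M-V/def2-TZVP one finds a barrier of 14.1 kcal/mol for the methoxycarbonyloxy member and of 13.0 kcal/mol for the fluoro member, a gap of 1.1 kcal/mol with the fluoro member as the lower.

Between M06-2X/def2-TZVP and ωB97M-V/def2-TZVP the two barriers move by +1.5 kcal/mol (the methoxycarbonyloxy member) and +1.3 kcal/mol (the fluoro member); the gap between the two, counted as the fluoro member's barrier less the methoxycarbonyloxy member's, changes from -0.9 kcal/mol to -1.1 kcal/mol, by 0.2 kcal/mol.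

Among 315 counted pairs that 253 reactions of the class form, a barrier's move has a median size of 1.1 kcal/mol, a gap's move one of 0.2 kcal/mol, and eight of ten gaps move by no more than 0.3 kcal/mol; where the gap is called at M06-2X/def2-TZVP, in 146 pairs, the order holds at ωB97M-V/def2-TZVP in 133, turns in none and is too close to call in 13; this pair is among those counted.

For a further pair of this class, the estimate of the gap at ωB97M-V/def2-TZVP is the gap at M06-2X/def2-TZVP, to within 0.3 kcal/mol in eight cases of ten; a barrier by itself moves by 1.1 kcal/mol in the median, at least twice as far as a gap (0.2 kcal/mol); how true either level is lies outside these numbers.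

For this pair the gap's move is 0.2 kcal/mol: within the 0.3 kcal/mol of eight in ten; and an order that cannot be called at M06-2X/def2-TZVP is called at ωB97M-V/def2-TZVP: the lower barrier is the fluoro member's.

How often such an estimate holds was counted on some computed cases of the class; for further cases it may hold less often.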